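For the step `COC(=O)C[N+:7](=[CH2:3])[O-:1].Fc1cccc([C:5]#[CH:6])c1>>COC(=O)C[N:7]1[CH2:3][C:5](c2cccc(F)c2)=[CH:6][O:1]1`, state how high the barrier is, how long the forming bonds are at the transition state, and how far along the path that transition state stands.

The forecaster pictured O1, N7 and the methylene carbon C3 as one dipole that would add across the triple bond. It expected both new bonds to form in a single transition state, to different extents. The drawn product shows what must happen: C3 bonds to C5, O1 bonds to C6, and a ring of five atoms closes through N7. In the drawing C3-N7 drops to a single bond, and the triple bond C5-C6 becomes a double bond. C3 carries only hydrogens, C6 carries one hydrogen, and C5 bears the fluorinated aryl ring.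

The forecaster judged this pairing the less favourable of the two possible closures, since it would put the carbon-carbon bond at the less electrophilic alkyne terminus. It assumed that the ester group and the meta-fluorine would have slight effects only. The forecaster concluded that the pairing should cost some extra barrier. The forecaster expected C3-C5 to be the more advanced bond, since it mistook C3 for the dominant nucleophilic site, which in a nitrone is the oxygen, and thought that C5 should gain benzylic stabilisation. O1-C6 should lag, and its distance should be the longer of the two. The forecaster reasoned that a moderately exothermic step should have a central transition state, with the alkyne only beginning to bend.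

The step drawn here, read from left to right, is a 1,3-dipolar cycloaddition of a nitrone to an alkyne.

Partner A is `[CH2:3]=[N+:7]([O-:1])CC(=O)OC`, which bears O1, C3 and N7, and partner B is `[CH:6]#[C:5]c1cccc(F)c1`, which bears C5 and C6.

Turning to the carbon-carbon distance, the optimised saddle point has C3-C5 measuring 2.27 Å at the transition state, and the forecast of 2.20 Å for C3-C5 turned out 0.07 Å too short, which counts as a hit. The carbon-oxygen distance in that structure comes next, with O1-C6 measuring 2.04 Å. The forecast of 2.32 Å for O1-C6 turned out 0.28 Å too long. The ring of the product closes with C3-C5 measuring 1.52 Å at the product end of the path and O1-C6 measuring 1.36 Å.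

Bond orders are Wiberg bond orders in the IAO basis and charges are IAO charges, at B3LYP-D3(BJ)/def2-SVP. With those definitions in hand, how far along the path does this geometry stand? The path has a single stage, and along the path C3-C5 and O1-C6 change together. The two new bonds show a bond order of 0.30 for C3-C5 at the transition state and a bond order of 0.35 for O1-C6. The same structure has a bond order of 1.42 for C3-N7, a bond order of 2.45 for C5-C6 and a bond order of 1.22 for N7-O1. C3-C5 has covered 30% of the way to its product bond order, and O1-C6 has covered 31% of the way to its product bond order. At the transition state, O1-C6 and C3-C5 are about equally far along. On average the two forming bonds stand at 31% of their change in bond order at the transition state. The blind forecast that the transition state would be central does not hold: this is an early transition state.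

The energetics remain. What follows is electronic energy at ωB97M-V/def2-TZVP on geometries from B3LYP-D3(BJ)/def2-SVP in the gas phase, with each barrier counted from the complex of the two partners, wherever nothing else is named. For the whole step, the calculation gives a -46.3 kcal/mol reaction energy between the minima at the two ends of the path, in electronic energy at ωB97M-V/def2-TZVP//B3LYP-D3(BJ)/def2-SVP in the gas phase.

Next come the frontier orbitals of the two molecules. Partner A has the HOMO of partner A at -6.3 eV at B3LYP-D3(BJ)/def2-SVP and the LUMO of partner A at -0.9 eV at B3LYP-D3(BJ)/def2-SVP. Partner B has the HOMO of partner B at -6.7 eV at B3LYP-D3(BJ)/def2-SVP and the LUMO of partner B at -1.3 eV at B3LYP-D3(BJ)/def2-SVP. The gap from the HOMO of partner A to the LUMO of partner B at B3LYP-D3(BJ)/def2-SVP, 4.9 eV, is smaller than the gap from the HOMO of partner B to the LUMO of partner A at B3LYP-D3(BJ)/def2-SVP, 5.8 eV.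

Reaching the saddle point also means bending both molecules. The electronic distortion energy of partner B at B3LYP-D3(BJ)/def2-SVP in the gas phase, 10.4 kcal/mol, is smaller than that of partner A, 13.0 kcal/mol. Set against that cost stands an electronic interaction energy of -18.7 kcal/mol between the two distorted partners at the transition state at B3LYP-D3(BJ)/def2-SVP in the gas phase. The 13.0 kcal/mol of electronic energy to distort partner A, the 10.4 kcal/mol of electronic energy to distort partner B and the electronic interaction energy of -18.7 kcal/mol between them add up to the barrier of 4.7 kcal/mol in electronic energy above the separated molecules at B3LYP-D3(BJ)/def2-SVP in the gas phase.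

For the height that the question asks about, the final figure is a 17.8 kcal/mol barrier above the complex of the two partners, in electronic energy at ωB97M-V/def2-TZVP//B3LYP-D3(BJ)/def2-SVP in the gas phase. The blind forecast of 21.0 kcal/mol for the barrier in electronic energy above the complex of the two partners at ωB97M-V/def2-TZVP//B3LYP-D3(BJ)/def2-SVP in the gas phase turned out 3.2 kcal/mol too high.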